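`C[C@H:4](CO[CH:9]=[O:7])[OH:6]`

The ring of six reacting atoms at the saddle point, C4, H4, C9, O7, H6 and O6, belongs to this step: `C[C@H:4](CO[CH:9]=[O:7])[OH:6]>>C[C:4](CO[CH2:9][OH:7])=[O:6]`. This step is classed by the bonds that change in it: a carbon-hydrogen bond forms, a hydrogen-oxygen bond forms, a carbon-hydrogen bond breaks, a hydrogen-oxygen bond breaks, a carbon-oxygen single bond becomes a double bond and a carbon-oxygen double bond becomes a single bond; the other members are steps that start from one molecule, taken from two public data sets and computed anew, that share this pattern. The class takes in which changing bonds share an atom and leaves out all else in a structure; in size the members go up to 10 non-hydrogen atoms. The reactant, `C[C@@H:4]([OH:6])CO[CH:9]=[O:7]`, is a formate ester of propane-1,2-diol, with the ester on the primary oxygen and a secondary alcohol beside it. C4 is the alcohol carbon, a stereocentre as drawn: it bears a methyl group, the hydrogen H4, the hydroxyl oxygen O6 with its hydrogen H6, and a methylene group. That methylene group leads through the ester oxygen to C9, the formyl carbon, which bears its own hydrogen and the carbonyl oxygen O7. Two hydrogens change partner in this step: C4-H4 breaks and C9-H4 forms, while O6-H6 breaks and O7-H6 forms. C4-O6 rises to a double bond and C9-O7 drops to a single bond. The product, `C[C:4](=[O:6])CO[CH2:9][OH:7]`, is the hemiacetal of hydroxyacetone and formaldehyde: C4 is now a ketone carbon, and C9 bears two hydrogens and the new hydroxyl group O7-H6 beside the chain oxygen. One level throughout, B3LYP-D3(BJ)/def2-SVP, gas phase, geometries and harmonic frequencies included; in this class one molecule passes through the saddle point; each barrier is taken from the minimum at the reactant end of the path. A barrier with zero-point energy is the electronic barrier plus the change in the energy that vibrations retain at absolute zero. A correction of -5.1 kcal/mol leads from this step's barrier of 52.7 kcal/mol in electronic energy to 47.6 kcal/mol with zero-point energy. The class is counted over 76 steps: their median correction is -4.2 kcal/mol, and four in five of them fall between -5.1 kcal/mol and -3.3 kcal/mol; the step told here lies at the lower end of that range. To estimate a further step of this class, take 4.2 kcal/mol off its electronic barrier and expect to be within 0.9 kcal/mol, as for at least four in five counted steps. What the median correction gives here, 48.5 kcal/mol, misses the computed 47.6 kcal/mol by 0.9 kcal/mol: inside the margin.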